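The question is which atoms join and which bonds change in the step `C[N+:5]([CH-:4][C:6](C1CCCC1)=[CH2:9])=[CH2:2]>>C[N:5]1[CH:4]=[C:6](C2CCCC2)[CH2:9][CH2:2]1`, and where that step stands in its class. Both reacting ends are methylene groups: C2 is the methylene carbon on N5, and C9 is the methylene carbon on C6. N5 also bears a methyl group, and C6 also bears a cyclopentyl group. C4, between N5 and C6, carries one hydrogen and the formal negative charge, and N5 carries the formal positive charge. As drawn, from left to right, this step is a 1,5-electrocyclisation of a C-vinyl azomethine ylide. The reactant `[CH2:9]=[C:6]([CH-:4][N+:5](=[CH2:2])C)C1CCCC1` has an open chain of five atoms, C2, N5, C4, C6 and C9, with a double bond at each end of it, N5-C2 and C6-C9. The product `C[N:5]1[CH:4]=[C:6](C2CCCC2)[CH2:9][CH2:2]1` is a neutral five-membered ring of one nitrogen and four carbons, with one carbon-carbon double bond. C2-C9 is the new bond, and it closes the ring. N5-C2 drops to a single bond, C6-C9 drops to a single bond, and C4-C6 rises to a double bond. No bond between these atoms is gone. On the product side, C2 and C9 are adjacent ring methylene groups, and N5 is bonded to C2 and to C4. By reaction energy is meant the difference between the reactant and the product, each at its lowest located minimum; both levels are run on one set of geometries, from B3LYP-D3(BJ)/def2-SVP; the energies are electronic, in the gas phase. For this step the calculation gives a reaction energy of -40.3 kcal/mol at B3LYP-D3(BJ)/def2-SVP and of -46.4 kcal/mol at ωB97M-V/def2-TZVP: a shift of -6.1 kcal/mol. Among the 124 steps counted for this class, shifts run from -8.1 kcal/mol to -3.9 kcal/mol in eight cases of ten, with a median of -6.4 kcal/mol; among those counted, this step lies inside that span. For a further step in this class, take 6.4 kcal/mol off the value at B3LYP-D3(BJ)/def2-SVP, and the result estimates its reaction energy at ωB97M-V/def2-TZVP; the margin is 2.5 kcal/mol, that span's farthest reach from its median; the margin tells how well the one level can stand in for the other in this class, not how accurate either is. On this step: -40.3 kcal/mol less 6.4 kcal/mol gives -46.7 kcal/mol; the value computed at ωB97M-V/def2-TZVP is -46.4 kcal/mol, 0.3 kcal/mol away, inside the margin.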